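`N[O:1][C:9](=O)[C@H:7](O)[CH:8]=O`

Which of the bonds C8-O1, C7-C8 and C9-O1 have to be made, and which broken, in `N[O:1][C:9](=O)[C@H:7](O)[CH:8]=O>>O=[C:9]=[CH:7]O.N[O:1][CH:8]=O`? The steps classed with this one are steps that start from one molecule, taken from two public data sets and computed anew; they share one pattern of bonds with it: a carbon-oxygen bond forms, a carbon-carbon bond breaks, a carbon-oxygen bond breaks and a carbon-carbon single bond becomes a double bond. The sorting looks at the changing bonds and at which of them share an atom, at nothing beyond in the molecule; the members hold up to 10 non-hydrogen atoms.

Start with the one molecule you are given, a chain of three carbons. C9 is a carbonyl carbon: it carries a double-bonded oxygen and O1, and O1 carries an amino group. C7, the middle carbon, is a stereocentre with one hydrogen and a hydroxyl group. C8 is an aldehyde carbon, with its own double-bonded oxygen and one hydrogen.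

What has to be made? C8-O1 forms, joining the aldehyde carbon to the oxygen that bears the amino group. What has to be broken? C7-C8 breaks, and C9-O1 breaks. Which bond remains to be told? C7-C9 rises to a double bond. Where do the four reacting atoms stand at the saddle point? C7, C8, C9 and O1 form a ring of four atoms there. You end with two molecules: a ketene, whose C7 bears the hydroxyl group, and a formate, whose C8 now bears O1 and, through it, the amino group.

Electronic energies in the gas phase, barriers from the minimum at the reactant end of the path; both levels on geometries from B3LYP-D3(BJ)/def2-SVP. At B3LYP/def2-SVP this step's barrier is 66.2 kcal/mol, at B3LYP-D3(BJ)/def2-SVP 65.7 kcal/mol: a move by -0.5 kcal/mol. That move has a median of -0.1 kcal/mol in its class (343 steps computed alike) and runs from -0.8 kcal/mol to +0.4 kcal/mol in eight of ten: this step lies inside that span. In the median the class hardly moves, by -0.1 kcal/mol: what matters is the allowance; take the barrier at B3LYP/def2-SVP of a next step computed alike and add the median of its class; the barrier at B3LYP-D3(BJ)/def2-SVP should lie within 0.7 kcal/mol of that: eight of ten or more of the counted steps lay inside. Taken as it is, this step's barrier at B3LYP/def2-SVP misses the one at B3LYP-D3(BJ)/def2-SVP by 0.5 kcal/mol; with the median added the sum reads 66.1 kcal/mol and misses by 0.4 kcal/mol: within the allowance. This step belongs to the 343 steps counted.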